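How do I read this step from its structures, and what do I do with its barrier?

Look at what sits on the reacting atoms in the drawing: `Fc1cc(F)cc(C[N+:8]([B-:3](F)(F)[CH2:9][CH:2]=[CH2:5])=[CH2:4])c1>>Fc1cc(F)cc(C[N:8]([B:3](F)F)[CH2:4][CH2:5][CH:2]=[CH2:9])c1`. The step drawn here, read from left to right, is a transfer of the allyl group from boron to the imine carbon within the adduct of an allylborane with an imine, over a ring of six, giving an aminoborane.

In the reactant, N8 carries a formal plus charge and B3, bonded to it, carries a formal minus charge. Besides B3, N8 bears a benzyl group with two fluorines on its aromatic ring, and a double bond joins N8 to C4, a methylene carbon with two hydrogens. B3 bears two fluorines and the allyl group, which it holds through the methylene carbon C9. Next along that group stands C2, with one hydrogen, and a double bond joins C2 to the terminal methylene carbon C5.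

Now take the bonds one at a time. Each carbon of the new bond is one end of a double bond in the reactant: C4 of the one to N8, C5 of the one to C2. C5-C4 forms and C9-B3 breaks, so the allyl group parts from boron and reaches C4 through the carbon that was its free end. N8-C4 drops to a single bond. C5-C2 drops to a single bond as well, and C2-C9 rises to a double bond. At the saddle point, B3, N8, C4, C5, C2 and C9 form a ring of six atoms, in a boat shape.

What is new in the product is a four-carbon chain on N8, attached through C4 and ending in the double bond between C2 and C9; N8 and B3 now bear no formal charge.

Both barriers count from the reactant at its lowest located minimum, at B3LYP-D3(BJ)/def2-SVP, with geometries and harmonic frequencies of that level, as an ideal gas at 298.15 K and 1 atm; in this class one molecule passes through the saddle point. To the electronic barrier are added the changes in zero-point energy and thermal enthalpy and the entropy term, which is minus the temperature times the change in entropy. This step's barrier goes from 11.4 kcal/mol in electronic energy to 12.6 kcal/mol in free energy: by +1.2 kcal/mol. A lone molecule gives up neither its translation nor much of its rotation on the way up, so the entropy term stays small: +1.8 kcal/mol. With 192 of the class's steps counted the median correction is +1.6 kcal/mol; four in five range from +1.0 kcal/mol to +2.4 kcal/mol; the step told here lies inside that range. With only the electronic barrier of a further step in hand: add 1.6 kcal/mol, keep 0.8 kcal/mol as margin; at least four of five counted steps lay inside. Applied here the rule yields 13.0 kcal/mol, the calculation 12.6 kcal/mol; that leaves 0.4 kcal/mol, which is inside the margin.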